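Let us start with what the forecaster could see: the drawn structures, the bond that changes, the level and the medium. It could see no number of the calculation, and neither have we put one on the board yet. We draw the step first: `C[C:4]1(C)[CH:2]=[CH:1][C:6](c2ccccc2Cl)=[CH:3][S:7]1>>C[C:4](C)=[CH:2]/[CH:1]=[C:6](/c1ccccc1Cl)[CH:3]=[S:7]`.

As drawn, from left to right, this step is a six-electron ring opening of a 2H-thiopyran, in which the bond from sulfur to the saturated ring carbon breaks, to an open-chain thiocarbonyl compound with a cis middle double bond.

Walk around the ring on the left: S7, C3, C6, C1, C2, C4 and back to S7, six atoms in all. C4 carries the two methyl groups, and C6 carries the aryl ring with its chlorine. The two double bonds of the ring are C2-C1 and C6-C3. Reading across to the right, S7-C4 breaks, and no other bond forms or breaks as drawn. C2-C1 and C6-C3 drop to single bonds, while C4-C2, C1-C6 and S7-C3 rise to double bonds.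

From these drawings the forecaster reasoned that the thiocarbonyl group forming at C3 would be a poor pi bond. It reasoned that the open product would therefore lie uphill of the ring. An uphill opening should place the transition state on the product side, late along the path. The forecaster expected the breaking bond to be long at that point, because the new pi systems would have to develop enough to pay for its loss. It thought that the weak thiocarbonyl would put the barrier somewhat above that of a pyran opening. It argued that the two methyl groups on C4 would temper this with a push toward the open form.

Now we turn to the calculation, beginning with the breaking bond. The optimised structures have S7-C4 at 1.86 Å at the reactant end of the path and S7-C4 at 2.69 Å at the transition state. The forecast of 2.40 Å for S7-C4 proved 0.29 Å too short.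

How far has this bond come at the saddle point? By bond order is meant the Wiberg bond order in the IAO basis, by charge the IAO charge, at B3LYP-D3(BJ)/def2-SVP. The calculation shows a bond order of 0.25 for S7-C4 at the transition state, and S7-C4 has made 77% of its change in bond order. We stay at that point and look round the ring. Three of the ring bonds carry a bond order of 1.57 for S7-C3, a bond order of 1.47 for C4-C2 and a bond order of 1.40 for C1-C6. Two further ring bonds carry a bond order of 1.37 for C2-C1 and a bond order of 1.32 for C6-C3. As to where the saddle point stands along the path, the blind forecast that the transition state would be late holds: this is a late transition state.

The charges on the two atoms of the breaking bond come next, and we have S7 with a charge of 0.17 e at the reactant end of the path beside C4 with a charge of -0.01 e. We then have S7 with a charge of -0.08 e at the transition state beside C4 with a charge of 0.13 e.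

How high is the climb? Unless something else is named, an energy here is a free energy (low modes after Grimme, 1 M) at ωB97X-D/def2-TZVP on geometries from B3LYP-D3(BJ)/def2-SVP in the gas phase and a barrier is counted from the minimum at the reactant end of the path. The path has a single stage. For the whole step the calculation returns a reaction energy of 21.3 kcal/mol at ωB97X-D/def2-TZVP//B3LYP-D3(BJ)/def2-SVP in the gas phase, in free energy (low modes after Grimme, 1 M), between the minima at the two ends of the path.

What does a surrounding medium do to the climb? The barrier, counted from the reactant at its lowest located minimum, moves by 0.6 kcal/mol on the way from the gas phase into the SMD (solvation model based on density) continuum model of acetonitrile, at B3LYP-D3(BJ)/def2-SVP, in electronic energy: the two values count as about the same. The barrier, counted from the reactant at its lowest located minimum, moves by 0.4 kcal/mol on the way from the gas phase into the SMD (solvation model based on density) continuum model of toluene, at B3LYP-D3(BJ)/def2-SVP, in electronic energy: the two values count as about the same.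

Now the height of the saddle point itself. Keeping the structures of the saddle point and of the minima on both sides as B3LYP-D3(BJ)/def2-SVP gave them, the barrier in free energy (low modes after Grimme, 1 M) above the minimum at the reactant end of the path in the gas phase is 21.9 kcal/mol at B3LYP-D3(BJ)/def2-SVP, 27.8 kcal/mol at M06-2X/6-311+G(d,p), 28.8 kcal/mol at M06-2X/def2-TZVP, 26.9 kcal/mol at PBE0-D3(BJ)/def2-TZVP and 28.6 kcal/mol at ωB97X-D/def2-TZVP. The blind forecast of 28.0 kcal/mol for the barrier in free energy (low modes after Grimme, 1 M) above the minimum at the reactant end of the path at ωB97X-D/def2-TZVP//B3LYP-D3(BJ)/def2-SVP in the gas phase proved 0.6 kcal/mol too low, which counts as a hit.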